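`Cl[C:1]#[N+:7][O-:6].O=C1CCC[CH:4]=[C:2]1F`

The ring of atoms in which the bonds change at the saddle point holds five atoms, C1, N7, O6, C2 and C4, and they come from the two reactants of `Cl[C:1]#[N+:7][O-:6].O=C1CCC[CH:4]=[C:2]1F>>O=C1CCC[C@H:4]2[C:1](Cl)=[N:7][O:6][C@@:2]12F`. Three of them, C1, N7 and O6, form the chain of `[O-:6][N+:7]#[C:1]Cl`, a nitrile oxide. C1 carries chlorine and is drawn with a triple bond to N7; N7 bears a formal positive charge and is bonded to O6, which bears a formal negative charge. The other two, C2 and C4, are the ends of the double bond in `O=C1CCC[CH:4]=[C:2]1F`. That molecule is a ketone with a carbocycle of six atoms. C2 carries fluorine and is bonded to the carbonyl carbon; C4 carries a hydrogen and is bonded to a methylene group.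

Which atom joins which? In `O=C1CCC[C@H:4]2[C:1](Cl)=[N:7][O:6][C@@:2]12F` C1 is bonded to C4 and O6 is bonded to C2, so C1-C4 and O6-C2 are the two new bonds, and both form in the same step. C2 now carries fluorine, O6, C4 and the carbonyl carbon. C4 carries hydrogen, C1, C2 and the methylene group.

What becomes of the multiple bonds? C4-C2 drops to a single bond. C1-N7 is drawn as a double bond in the product, where the nitrile oxide has a triple bond. The product as drawn bears no formal charges, and C1 still carries its chlorine.

How high is the barrier to these changes?

Energies are electronic, at B3LYP-D3(BJ)/def2-SVP; the barrier is counted from the complex of the two partners; each number in a solvent rests on single points at the gas-phase geometries and is set against the gas phase; 0.5 kcal/mol or less counts as about the same. For this step the calculation finds a barrier of 11.3 kcal/mol in the gas phase.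

For acetonitrile, the conductor-like model lowers the barrier by 2.1 kcal/mol; SMD lowers it by 2.2 kcal/mol. For toluene, the conductor-like model lowers the barrier by 1.0 kcal/mol; SMD lowers it by 0.6 kcal/mol. In the conductor-like model the barrier comes out 1.1 kcal/mol lower in acetonitrile than in toluene.

The charges are IAO charges. The labelled atoms are C1, the carbon bearing chlorine, N7 and O6 of the nitrile oxide, and C2, the carbon bearing fluorine, and C4 of the ketone; at them C1-C4 and O6-C2 form, C4-C2 drops to a single bond and C1-N7 drops to a double bond. At the transition state the labelled atoms bear 0.11 e less charge, signs aside, than at the reactant end of the path. In every 100 steps computed alike whose labelled atoms bear over 0.10 e less charge, signs aside, at the transition state, acetonitrile in the conductor-like model lowers the barrier in 31, raises it in 33 and leaves it about the same in 36: this step belongs to the 31 with the lower barrier; in SMD acetonitrile lowers this step's barrier.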